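Bonds first, for `COc1ccccc1C[S@@H+:4][SiH2-:2]>>COc1ccccc1C[S:4][SiH3:2]`: Si2-H4 forms and S4-H4 breaks. The step drawn here, read from left to right, is a shift of a hydrogen from sulfur to silicon in the Lewis adduct of a silylene with a single thiol molecule, the second half of the insertion into the S-H bond, computed in the gas phase. As drawn, the reactant carries a formal plus charge on S4 and a formal minus charge on Si2. S4 holds the hydrogen, Si2 and the methylene carbon of a benzyl group with a methoxy group ortho to that methylene. The product has neither formal charge: Si2 holds three hydrogens and S4 holds none. Si2-S4 is drawn as a single bond on both sides, so it is neither made nor broken.

What I want pinned down: how high is the saddle point for moving H4 across? From which minimum is that height counted? How far does the number move with the level of theory on fixed geometries, and how far with a continuum solvent?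

Unless the sentence names something else, read every energy as electronic energy at ωB97M-V/def2-TZVP on geometries from B3LYP-D3(BJ)/def2-SVP in the gas phase and every barrier as measured from the reactant at its lowest located minimum. The saddle point for the shift stands at a 21.3 kcal/mol barrier above the reactant at its lowest located minimum, in electronic energy at ωB97M-V/def2-TZVP//B3LYP-D3(BJ)/def2-SVP in the gas phase.

Same saddle point, another zero: the reactant minimum at the end of the path. From that one the calculation has an 18.7 kcal/mol barrier above the minimum at the reactant end of the path, in electronic energy at ωB97M-V/def2-TZVP//B3LYP-D3(BJ)/def2-SVP in the gas phase.

Next the levels, with the geometries held fixed. One set of structures, the saddle point and the minima on both sides as optimised at B3LYP-D3(BJ)/def2-SVP, gives a barrier in electronic energy above the reactant at its lowest located minimum in the gas phase of 17.0 kcal/mol at B3LYP-D3(BJ)/def2-SVP, 20.6 kcal/mol at B3LYP/6-31G(d), 18.9 kcal/mol at M06-2X/6-311+G(d,p) and 21.3 kcal/mol at ωB97M-V/def2-TZVP. Now each of two of these against the level the geometries came from. Set against B3LYP-D3(BJ)/def2-SVP, B3LYP/6-31G(d)//B3LYP-D3(BJ)/def2-SVP raises the barrier, counted from the reactant at its lowest located minimum, by 3.6 kcal/mol; both barriers are in electronic energy in the gas phase. In the same comparison, set against B3LYP-D3(BJ)/def2-SVP, M06-2X/6-311+G(d,p)//B3LYP-D3(BJ)/def2-SVP raises the barrier, counted from the reactant at its lowest located minimum, by 1.9 kcal/mol; both barriers are in electronic energy in the gas phase.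

Last, the continuum media, two models for each of two solvents. Going from the gas phase to a conductor-like polarizable continuum model of acetonitrile at B3LYP-D3(BJ)/def2-SVP, in electronic energy, raises the barrier, counted from the reactant at its lowest located minimum, by 3.7 kcal/mol. With the other model of that solvent, going from the gas phase to the SMD (solvation model based on density) continuum model of acetonitrile at B3LYP-D3(BJ)/def2-SVP, in electronic energy, raises the barrier, counted from the reactant at its lowest located minimum, by 3.5 kcal/mol. Then the second solvent, in the same order of models. Going from the gas phase to a conductor-like polarizable continuum model of toluene at B3LYP-D3(BJ)/def2-SVP, in electronic energy, raises the barrier, counted from the reactant at its lowest located minimum, by 2.0 kcal/mol. With its other model, going from the gas phase to the SMD (solvation model based on density) continuum model of toluene at B3LYP-D3(BJ)/def2-SVP, in electronic energy, raises the barrier, counted from the reactant at its lowest located minimum, by 1.7 kcal/mol.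

The path ends at the neutral product, with S4 bonded to the methylene carbon and to Si2. The step has a reaction energy that comes to -46.4 kcal/mol between the minima at the two ends of the path, in electronic energy at ωB97M-V/def2-TZVP//B3LYP-D3(BJ)/def2-SVP in the gas phase. The same structures give a reaction energy that comes to -45.0 kcal/mol between the minima at the two ends of the path, in electronic energy at B3LYP-D3(BJ)/def2-SVP in the gas phase.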